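Student: What happens to the bonds in this step, and what can be said of its barrier: `CC(=O)[C:4]#[N+:6][S-:9].C1C[C:3](=[O:8])CCO1>>CC(=O)[C:4]1=[N:6][S:9][O:8][C:3]12CCOCC2`?

Tutor: Let us take it slowly, starting with the bonds: two have to be made, C4-C3 and S9-O8. As drawn, from left to right, this step is a 1,3-dipolar cycloaddition of a nitrile sulfide to a carbonyl group. This way round is one of two ways in which these two partners could add; calculation alone does not settle which way such partners take in an experiment.

Now each partner in turn. The nitrile sulfide is an open chain: an acetyl group stands on C4, a triple bond joins C4 to N6, and S9 ends the chain on N6. It carries a positive formal charge on N6 and a negative one on S9. The other partner is a six-membered ring with one ring oxygen, and the carbonyl group of C3 and O8 stands opposite that oxygen. Two methylene carbons of the ring flank C3. In the product, C4-N6 drops to a double bond and C3-O8 drops to a single bond, and neither formal charge is drawn. The new ring there has five members: C4, N6, S9, O8 and C3. C3 is shared with the six-membered ring, which makes it a spiro centre.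

The barriers told here are electronic energies, all at B3LYP-D3(BJ)/def2-SVP; the structures are the gas-phase ones throughout, and a solvent model is laid on them in single-point calculations; a barrier is counted from the separated molecules. This step's barrier is 13.8 kcal/mol in the gas phase and 17.0 kcal/mol in a conductor-like polarizable continuum model of acetonitrile; the shift with the change of medium is +3.2 kcal/mol. Taking the 49 counted steps of the class together, the shift of the barrier has +3.8 kcal/mol as its median and +2.1 kcal/mol to +5.4 kcal/mol as the span of eight in ten; this step does not belong to those counted and lies within that span; like most steps that carry a note of their own, this step was left out of the count. As for a further step of this class, the estimate of the barrier in the conductor-like model of acetonitrile is the value in the gas phase plus 3.8 kcal/mol; the margin that goes with the estimate is 1.7 kcal/mol (so far does the span reach from its median); that margin is on the change of medium alone. Carried out on this step, the rule gives 13.8 kcal/mol plus 3.8 kcal/mol, that is 17.6 kcal/mol, beside 17.0 kcal/mol computed in the conductor-like model of acetonitrile; the gap, 0.6 kcal/mol, lies inside the margin; had nothing been added, 3.2 kcal/mol would lie between the two.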